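How high is the barrier in this molecule, and what does its saturated ring look like on the way over? Here is the drawing, read from the far end inward. `COc1cc(-c2cc(-c3ccnn3C3CCOCC3)c3c(N)ncnn23)[cH:9][c:12]([N:1]2[C@H:2]([CH3:4])[CH2:8][N:5]([C:10](=O)[CH3:11])[CH2:6][C@@H:7]2[CH3:3])c1`

The neural network potential OrbMol v2 yielded energies and geometries.

The far end is a fused pair of aromatic rings carrying an amino group and a pyrazole, and the pyrazole holds a tetrahydropyran on one of its nitrogens. The fused core is bonded to a benzene ring that also bears a methoxy group. C12 of that benzene ring, with C9 as its neighbour, is bonded to N1, and this is where the moving part begins.

The motion is a piperazine ring passing out of its chair.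

Its atoms run C2-C8-N5-C6-C7-N1, with N1 and N5 facing each other across the ring. C2 carries the methyl group C4 and C7 carries the methyl group C3, and both carbons are drawn as fixed stereocentres. The benzene ring on N1 therefore sits between two methyl-bearing carbons. N5 carries an acetyl group, with C10 as its carbonyl carbon and C11 as its methyl.

The drawing leaves several things open. Where do the two methyl groups and the benzene ring point in the starting chair? What form does the ring reach at the end of the step? How far does the benzene ring tilt about C12-N1 at the top, and what does the acetyl group do about N5-C10 there? What does the climb cost, and what does the return cost?

The potential was fitted to ωB97M-V/def2-TZVPD.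

C4 on C2 is equatorial, C3 on C7 is equatorial and C12 on N1 is equatorial in the starting chair. From the chair the ring passes to a boat-like form. At the top the tilt about C12-N1, counted from flat, comes to about 55°. The twist about N5-C10 (zero when flat) is about 0° at the top.

Gas-phase electronic energy is meant, measured from the starting minimum, if nothing else is said.

Going over takes the ring across a saddle point 8.3 kcal/mol above the start in electronic energy, and the same step carries a barrier of 8.7 kcal/mol in free energy at 298 K, Grimme's treatment of low modes.

One starting conformer stands behind the barrier.

Counted from the start, the final form is 4.9 kcal/mol higher in electronic energy. In free energy at 298 K, the end minus the start is 5.2 kcal/mol. The boat-like form sits behind a barrier of 3.4 kcal/mol in electronic energy for the way back.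

The step ends short of the opposite chair, which was not calculated.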